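Which of the two new bonds to hydrogen is the shorter at the transition state of the step in front of you? Here it is as drawn: `O=C([C@@H](O)[C@H]([C@H]([NH2+:9][C@@:2]([O-:4])(Oc1ccccc1)OC(C)(C)C)C(O)=O)O)O.[nH:5]1cccc[c:8]1=[O:1]>>[C@H]([C@H]([NH:9][C@:2]([OH:4])(OC(C)(C)C)Oc1ccccc1)C(=O)O)([C@H](O)C(=O)O)O.[OH:1][c:8]1[n:5]cccc1`.

Read the left side with me. In the substrate, C2 carries four groups: a tert-butoxy oxygen, a phenoxy oxygen, O4 with a formal negative charge, and N9 with a formal positive charge. N9 bears H9. In the pyridone, the ring nitrogen N5 bears H5, and O1 is double-bonded to C8. Now the right side: O4 carries the former H5, N9 has lost its charge, and O1 carries the former H9.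

So what has to change? You can count it off the drawing. Two bonds form, O4-H5 and H9-O1. Two bonds break, N9-H9 and N5-H5. In kind, the step is a proton relay through 2-pyridone that turns a zwitterionic tetrahedral adduct into the neutral one.

Take the two bonds that must break, and look at their lengths on the left side of the drawing: the computation gives N9-H9 of length 1.05 Å at the reactant end of the path and an N5-H5 distance of 1.04 Å at the reactant end. What about the saddle point? There, N9-H9 in the transition state, 1.33 Å, is longer than N5-H5, 1.14 Å. And the two new bonds? O4-H5 at the saddle, 1.36 Å, is longer than H9-O1, 1.18 Å.

How far has each bond changed? For this question, note that Wiberg bond orders come from GFN2-xTB. The two bonds that break show a bond order of 0.39 for N9-H9 at the transition state and a bond order of 0.61 for N5-H5. The two that form show a bond order of 0.27 for O4-H5 and a bond order of 0.48 for H9-O1.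

Does any of this reach the heavy atoms? Remember that C2 holds both O4 and N9, and that C8 holds O1. The optimised saddle point shows a bond order of 1.20 for C2-O4, a bond order of 0.83 for N9-C2 and a bond order of 1.30 for O1-C8.

Now you can ask about energy, and here is what the figures mean: the scale is gas-phase free energy (low modes treated after Grimme, 298 K, 1 atm), from the minimum at the start of the path, unless noted; at the start of the path the molecules form a single complex. The neural network potential OrbMol v2 provided structures and energies. How large is the barrier? The calculation yields a barrier that comes to 2.7 kcal/mol. And where does the step come out? Its balance is a reaction energy of -1.0 kcal/mol from start to end of the path, with the products still together as one complex. The path was traced from one starting conformer. The potential aims to copy ωB97M-V with def2-TZVPD. The energy of the saddle point was lowered by three tenths of a kcal/mol, to match DFT on similar steps.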